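Which bonds have to be made and broken in `C[CH:9]=O.C[C:4](O)=[C:7](C)C>>C[C:9](=O)[C:7](C)(C)[C@H:4](C)O`, and what does the barrier of such a step come to in two kinds of calculation?

In this step a carbon-carbon bond forms, a carbon-hydrogen bond forms, a carbon-hydrogen bond breaks and a carbon-carbon double bond becomes a single bond; the steps of its class, steps that start from two molecules, taken from a public data set and computed anew, all share this pattern of bonds between the same elements. In the steps of one class the same bonds change and the same ones share an atom; the members have at most 10 non-hydrogen atoms.

Take the bonds by their labels. C7-C9 and C4-H9 are the new bonds, C9-H9 breaks, and C4-C7 drops to a single bond. One molecule, `C[CH:9]=O`, is acetaldehyde: C9 is its carbonyl carbon, double-bonded to oxygen and bearing a methyl group and H9. The other, `C[C:7](C)=[C:4](C)O`, is an enol: C4 bears the hydroxyl group and a methyl group, and C7, at the other end of the carbon-carbon double bond, bears two methyl groups. At the saddle point C4, C7, C9 and H9 form a ring of four atoms. The product, `C[C:9](=O)[C:7](C)(C)[C@H:4](C)O`, is a hydroxy ketone: C9 is now a ketone carbon bearing C7 in place of H9, C7 is a quaternary carbon bonded to C4 and C9, and C4 now bears the former H9 and is drawn as a stereocentre.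

Counted from the separated molecules: electronic energies, gas phase, geometries from B3LYP-D3(BJ)/def2-SVP throughout. At M06-2X/def2-TZVP this step's barrier is 42.8 kcal/mol, at ωB97M-V/def2-TZVP 41.5 kcal/mol: a move by -1.3 kcal/mol. Of its class 86 steps are computed alike: for them that move has a median of -0.3 kcal/mol, and eight of ten lie between -1.8 kcal/mol and +0.8 kcal/mol: this step lies inside that span. A small median move, -0.3 kcal/mol: the allowance is what to mind; what carries over to a next step computed alike is the barrier at M06-2X/def2-TZVP plus the class's median, with an allowance of 1.5 kcal/mol, as an estimate of the barrier at ωB97M-V/def2-TZVP: eight of ten or more of the counted steps lay inside. This step's own barriers, 42.8 kcal/mol at M06-2X/def2-TZVP and 41.5 kcal/mol at ωB97M-V/def2-TZVP, differ by 1.3 kcal/mol; the sum with the median, 42.5 kcal/mol, is 1.0 kcal/mol off, within the allowance. This step is one of the 86 steps counted.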